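I start with the drawing: `CCC[C:1]#[N+:6][N-:7]/[C:5](C)=[N:3]/C1CC1>>CCC[c:1]1[n:6][n:7][c:5](C)[n:3]1C1CC1`. C1 carries a propyl group and a triple bond to N6. N6 has a formal plus charge, and N7 beside it has a formal minus charge. N7 is joined to C5. C5 carries a methyl group and a double bond to N3. N3 carries a cyclopropyl group. So the chain runs C1, N6, N7, C5, N3, and its two ends are C1 and N3.

One bond must form: C1-N3. It closes a ring of five atoms, and the propyl, methyl and cyclopropyl groups stay on that ring. The step drawn here, read from left to right, is a ring closure of an N-imidoyl nitrile imine to a 4H-1,2,4-triazole.

I take the saddle point and the minima on both sides as optimised at B3LYP-D3(BJ)/def2-SVP. Every other level is a single point on those structures. Now my questions. How high is the barrier at the geometry's own level? What does each other level give on the same structures? How far does each of those barriers stand from the geometry's own value? I commit to this order and go through it.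

Here the level is B3LYP-D3(BJ)/def2-SVP in the gas phase, energies are told in electronic energy and a barrier is measured from the reactant at its lowest located minimum, save where something else is named. The calculation gives a barrier of 6.2 kcal/mol at B3LYP-D3(BJ)/def2-SVP in the gas phase, in electronic energy, above the reactant at its lowest located minimum. I go to the single points, one name after another. The next level yields a barrier of 7.3 kcal/mol at M06-2X/def2-TZVP//B3LYP-D3(BJ)/def2-SVP in the gas phase, in electronic energy, above the reactant at its lowest located minimum. Then comes a barrier of 5.6 kcal/mol at PBE0-D3(BJ)/def2-TZVP//B3LYP-D3(BJ)/def2-SVP in the gas phase, in electronic energy, above the reactant at its lowest located minimum. I write down a barrier of 4.6 kcal/mol at ωB97M-V/def2-TZVP//B3LYP-D3(BJ)/def2-SVP in the gas phase, in electronic energy, above the reactant at its lowest located minimum for the third. Two levels remain, with a shared name and two basis sets. One of the pair yields a barrier of 5.6 kcal/mol at ωB97X-D/def2-TZVP//B3LYP-D3(BJ)/def2-SVP in the gas phase, in electronic energy, above the reactant at its lowest located minimum. Its partner yields a barrier of 5.1 kcal/mol at ωB97X-D/6-311+G(d,p)//B3LYP-D3(BJ)/def2-SVP in the gas phase, in electronic energy, above the reactant at its lowest located minimum.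

Now the product side, in the same order. I begin at the geometry's own level with a reaction energy of -52.5 kcal/mol at B3LYP-D3(BJ)/def2-SVP in the gas phase, in electronic energy, between the reactant and the product, each at its lowest located minimum. The next entry is a reaction energy of -57.2 kcal/mol at M06-2X/def2-TZVP//B3LYP-D3(BJ)/def2-SVP in the gas phase, in electronic energy, between the reactant and the product, each at its lowest located minimum. Then I note a reaction energy of -57.9 kcal/mol at PBE0-D3(BJ)/def2-TZVP//B3LYP-D3(BJ)/def2-SVP in the gas phase, in electronic energy, between the reactant and the product, each at its lowest located minimum. The third single point yields a reaction energy of -61.0 kcal/mol at ωB97M-V/def2-TZVP//B3LYP-D3(BJ)/def2-SVP in the gas phase, in electronic energy, between the reactant and the product, each at its lowest located minimum. The pair with the shared name remains, and one of them yields a reaction energy of -59.6 kcal/mol at ωB97X-D/def2-TZVP//B3LYP-D3(BJ)/def2-SVP in the gas phase, in electronic energy, between the reactant and the product, each at its lowest located minimum. Its partner yields a reaction energy of -60.4 kcal/mol at ωB97X-D/6-311+G(d,p)//B3LYP-D3(BJ)/def2-SVP in the gas phase, in electronic energy, between the reactant and the product, each at its lowest located minimum.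

Back to the barrier, and to the shift of each level against the geometry's own. I keep the order. With B3LYP-D3(BJ)/def2-SVP as the reference, M06-2X/def2-TZVP//B3LYP-D3(BJ)/def2-SVP gives a barrier, counted from the reactant at its lowest located minimum, that is 1.1 kcal/mol higher, in electronic energy in the gas phase. I take the next level. With B3LYP-D3(BJ)/def2-SVP as the reference, PBE0-D3(BJ)/def2-TZVP//B3LYP-D3(BJ)/def2-SVP moves the barrier, counted from the reactant at its lowest located minimum, by no more than 0.6 kcal/mol, in electronic energy in the gas phase: the two values count as about the same. Now the third. With B3LYP-D3(BJ)/def2-SVP as the reference, ωB97M-V/def2-TZVP//B3LYP-D3(BJ)/def2-SVP gives a barrier, counted from the reactant at its lowest located minimum, that is 1.6 kcal/mol lower, in electronic energy in the gas phase. Now the pair. With B3LYP-D3(BJ)/def2-SVP as the reference, ωB97X-D/def2-TZVP//B3LYP-D3(BJ)/def2-SVP moves the barrier, counted from the reactant at its lowest located minimum, by no more than 0.6 kcal/mol, in electronic energy in the gas phase: the two values count as about the same. And its partner. With B3LYP-D3(BJ)/def2-SVP as the reference, ωB97X-D/6-311+G(d,p)//B3LYP-D3(BJ)/def2-SVP gives a barrier, counted from the reactant at its lowest located minimum, that is 1.1 kcal/mol lower, in electronic energy in the gas phase.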